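`CC[C:2]1=[CH:1][CH:4]=[CH:6][C@@H:7]1[SiH:9](C)C`

Reading the drawing first. The ring has five carbons. C7 is the saturated ring carbon, and it carries one hydrogen and the dimethylsilyl group. Next to it sits C2, a doubly bonded ring carbon with the ethyl group on it. C2 is double-bonded to C1, and the other ring double bond is C4-C6. The step as drawn:

`CC[C:2]1=[CH:1][CH:4]=[CH:6][C@@H:7]1[SiH:9](C)C>>CC[C@@:2]1([SiH:9](C)C)[CH:1]=[CH:4][CH:6]=[CH:7]1`

As drawn, from left to right, this step is a [1,5]-sigmatropic shift of a silyl group around a cyclopentadiene ring.

Bond by bond, Si9-C7 breaks and Si9-C2 forms. C7-C6 rises to a double bond, and so does C1-C4. C2-C1 drops to a single bond, and so does C4-C6. C2 ends up carrying both ethyl and silyl, while C7 keeps its hydrogen as a doubly bonded ring carbon.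

What should that cost? The forecaster reasoned that a large, diffuse bonding orbital would let silicon sit bridged over both ends in the transition structure. It expected the ring to need little distortion because the forming and breaking bonds would be long. The forecaster argued that the ethyl group would stabilise the diene on its doubly bonded carbon, so moving it to a saturated position should cost energy. It reasoned that silyl and ethyl on one ring carbon would add a further penalty. It concluded that the product should lie above the reactant. The forecaster expected the transition structure to feel part of that penalty at C2.

Now the numbers. Unless something else is named, an energy here is an electronic energy at ωB97M-V/def2-TZVP on geometries from B3LYP-D3(BJ)/def2-SVP in the gas phase, and a barrier is counted from the reactant at its lowest located minimum.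

The calculation puts the saddle point at a barrier of 14.0 kcal/mol in electronic energy above the reactant at its lowest located minimum at ωB97M-V/def2-TZVP//B3LYP-D3(BJ)/def2-SVP in the gas phase. On the height of this saddle point, the blind forecast of 16.0 kcal/mol for the barrier in electronic energy above the reactant at its lowest located minimum at ωB97M-V/def2-TZVP//B3LYP-D3(BJ)/def2-SVP in the gas phase was 2.0 kcal/mol too high, which counts as a hit.

Where does the count start? A second starting point sits on the path itself, and from it the calculation reaches a barrier of 14.0 kcal/mol in electronic energy above the minimum at the reactant end of the path at ωB97M-V/def2-TZVP//B3LYP-D3(BJ)/def2-SVP in the gas phase.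

Next, the same geometries at other levels. With the saddle point and the minima on both sides kept as optimised at B3LYP-D3(BJ)/def2-SVP, the barrier in electronic energy above the reactant at its lowest located minimum in the gas phase comes to 15.5 kcal/mol at B3LYP-D3(BJ)/def2-SVP, 13.4 kcal/mol at M06-2X/6-31G(d), 13.2 kcal/mol at PBE0-D3(BJ)/def2-SVP, 13.0 kcal/mol at PBE0-D3(BJ)/def2-TZVP and 14.0 kcal/mol at ωB97M-V/def2-TZVP. Set against the geometry's own level, in electronic energy in the gas phase, the change from B3LYP-D3(BJ)/def2-SVP to M06-2X/6-31G(d)//B3LYP-D3(BJ)/def2-SVP lowers the barrier, counted from the reactant at its lowest located minimum, by 2.1 kcal/mol. Next in line, in electronic energy in the gas phase, the change from B3LYP-D3(BJ)/def2-SVP to PBE0-D3(BJ)/def2-SVP//B3LYP-D3(BJ)/def2-SVP lowers the barrier, counted from the reactant at its lowest located minimum, by 2.4 kcal/mol. And for the third comparison, in electronic energy in the gas phase, the change from B3LYP-D3(BJ)/def2-SVP to PBE0-D3(BJ)/def2-TZVP//B3LYP-D3(BJ)/def2-SVP lowers the barrier, counted from the reactant at its lowest located minimum, by 2.6 kcal/mol.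

Last among the barrier notes, going from the gas phase to a conductor-like polarizable continuum model of acetonitrile at B3LYP-D3(BJ)/def2-SVP, in electronic energy, moves the barrier, counted from the reactant at its lowest located minimum, by 0.2 kcal/mol, which counts as about the same. Alongside that, going from the gas phase to the SMD (solvation model based on density) continuum model of acetonitrile at B3LYP-D3(BJ)/def2-SVP, in electronic energy, moves the barrier, counted from the reactant at its lowest located minimum, by 0.2 kcal/mol, which counts as about the same. Then, going from the gas phase to a conductor-like polarizable continuum model of toluene at B3LYP-D3(BJ)/def2-SVP, in electronic energy, moves the barrier, counted from the reactant at its lowest located minimum, by 0.1 kcal/mol, which counts as about the same. And to close the barrier notes, going from the gas phase to the SMD (solvation model based on density) continuum model of toluene at B3LYP-D3(BJ)/def2-SVP, in electronic energy, moves the barrier, counted from the reactant at its lowest located minimum, by 0.0 kcal/mol, which counts as about the same.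

That leaves where the step leads. The path closes on a reaction energy in electronic energy between the minima at the two ends of the path at ωB97M-V/def2-TZVP//B3LYP-D3(BJ)/def2-SVP in the gas phase that comes to 3.1 kcal/mol. The two sides show a reaction energy in electronic energy between the separate, relaxed molecules of the two sides at ωB97M-V/def2-TZVP//B3LYP-D3(BJ)/def2-SVP in the gas phase that comes to 3.1 kcal/mol. The geometry's own level gives a reaction energy in electronic energy between the minima at the two ends of the path at B3LYP-D3(BJ)/def2-SVP in the gas phase that comes to 3.5 kcal/mol. The blind forecast of 3.0 kcal/mol for the reaction energy in electronic energy between the separate, relaxed molecules of the two sides at ωB97M-V/def2-TZVP//B3LYP-D3(BJ)/def2-SVP in the gas phase was 0.1 kcal/mol too low, which counts as a hit.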